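`CO[C@@H:7]1[CH:2]=[CH:9][S:6]1>>CO/[CH:7]=[CH:2]/[CH:9]=[S:6]`

`Fc1ccc([C@H:7]2[CH:2]=[CH:9][S:6]2)cc1>>Fc1ccc(/[CH:7]=[CH:2]/[CH:9]=[S:6])cc1`

One class holds both reactions shown: taken from left to right as drawn, either one is a four-electron ring opening of a 2H-thiete.

The single change between the two structures is the group on C7: a methoxy group in the methoxy member, a 4-fluorophenyl group in the 4-fluorophenyl member. On the left-hand side of each reaction stands a four-membered ring of S6, C7, C2 and C9, in which sulfur is bonded to both C7 and C9. On the right-hand side stands an open chain of the same four atoms, in the order C7, C2, C9, S6, with sulfur at its end. In both reactions S6-C7 breaks, and the ring opens. C2-C7 rises to a double bond. S6-C9 rises to a double bond. C9-C2 drops to a single bond. The changed group sits directly on C7 on both sides, and C7 is an atom whose bonds change: on the left-hand side it is the ring carbon bonded to S6, on the right-hand side the chain end opposite S6. In the methoxy member, oxygen is the atom attached to C7, and the methyl carbon is attached to that oxygen. In the 4-fluorophenyl member, a carbon of the benzene ring is attached to C7, and the fluorine stands para to C7 on that ring.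

The structures of reactants and products were optimised once, at B3LYP-D3(BJ)/def2-SVP, and both levels use them; reaction energies are ranked with their signs, the more negative being the lower, and not ranked at 1.0 kcal/mol or less apart; a reaction energy is, for both members, the difference between the reactant and the product, each at its lowest located minimum, left-hand side subtracted from right-hand side; neither the kind of energy nor the medium changes: each number is an electronic reaction energy in the gas phase.

At B3LYP/def2-SVP the reaction energy of the methoxy member is -17.6 kcal/mol and that of the 4-fluorophenyl member -16.5 kcal/mol, so that the methoxy member lies 1.1 kcal/mol lower.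

At B3LYP-D3(BJ)/def2-SVP, -16.3 kcal/mol is computed as the reaction energy of the methoxy member, -14.7 kcal/mol as that of the 4-fluorophenyl member: a difference of 1.6 kcal/mol, and the methoxy member lies lower.

Run the 4-fluorophenyl member's reaction forwards and the methoxy member's backwards, on paper: the energy of that exchange is the 4-fluorophenyl member's reaction energy less the methoxy member's.

The methoxy member's reaction energy shifts by +1.3 kcal/mol between B3LYP/def2-SVP and B3LYP-D3(BJ)/def2-SVP; the 4-fluorophenyl member's shifts by +1.8 kcal/mol; that takes the difference from +1.1 kcal/mol to +1.6 kcal/mol: a change of 0.5 kcal/mol.

Within the class (54 counted pairs from 45 reactions), the median sizes are 1.0 kcal/mol for the shift of a reaction energy and 0.5 kcal/mol for the change of a difference; in eight pairs out of ten the change stays at 0.7 kcal/mol or less; 37 pairs can be ranked at B3LYP/def2-SVP, and at B3LYP-D3(BJ)/def2-SVP the ranking is unchanged in 36, reversed in none and lost, as too close, in 1; this pair was itself counted.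

On a further pair from this class, carry the difference at B3LYP/def2-SVP over unchanged; eight times out of ten the difference at B3LYP-D3(BJ)/def2-SVP lies within 0.7 kcal/mol of that; the lower member stays the lower in 36 of 37 pairs that can be ranked; single reaction energies are shifted at least twice as much, 1.0 kcal/mol against 0.5 kcal/mol in the median; whether either level is right in itself, these counts do not say.

This pair's own difference changes by 0.5 kcal/mol between the two settings, within the rule's 0.7 kcal/mol; the ranking is the same both times: the methoxy member lies lower at B3LYP/def2-SVP and at B3LYP-D3(BJ)/def2-SVP.

How often such an estimate holds was counted on some computed cases of the class; for further cases it may hold less often.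

On the same geometries the more reliable ωB97M-V/def2-TZVP gives reaction energies of -10.6 kcal/mol for the methoxy member and -7.1 kcal/mol for the 4-fluorophenyl member.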